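In `[CH2:1]=[CH:6][O:9][CH2:5][C:2](=[CH2:8])CO` and `[CH2:1]=[CH:6][O:9][CH2:5][C:2](=[CH2:8])c1ccc(Br)cc1` one group differs, and it sits on C2: hydroxymethyl and 4-bromophenyl respectively. C2 carries C5, which holds O9, and it is doubly bonded to the methylene end C8. O9 also holds the vinyl unit C6 and C1. The reaction joins the two ends of this chain: C1-C8 forms and O9-C5 breaks, with the reacting atoms in a ring of six atoms, a boat at the transition state. C6-O9 rises to a double bond, C1-C6 drops to a single bond, C5-C2 rises to a double bond and C2-C8 drops to a single bond. C2 itself forms and breaks no bond, and the varied group stands next to C5 and C8, two of the atoms that do.

From the structures alone, the forecaster reasoned that the hydroxyl of the hydroxymethyl arm could reach O9. The forecaster argued that O9 would attract that hydroxyl hydrogen more strongly at the transition state than in the reactant, since O9 would be on its way to a carbonyl oxygen. Such a contact should stabilize the transition state more than the reactant. The forecaster thought that the 4-bromophenyl group would conjugate with the C2 double bond in both reactant and product and would offer the transition state only a mild stabilization. The forecaster concluded that the hydroxymethyl member would have the lower barrier, and it guessed a figure for the gap.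

The level is ωB97M-V/def2-TZVP//B3LYP-D3(BJ)/def2-SVP in the gas phase and the energies are given in electronic energy, unless something else is named; a barrier is counted from the reactant at its lowest located minimum. On the ranking of the two members, the blind forecast that the hydroxymethyl member would have the lower barrier does not hold: the barrier in electronic energy above the reactant at its lowest located minimum at ωB97M-V/def2-TZVP//B3LYP-D3(BJ)/def2-SVP in the gas phase for the hydroxymethyl member, 36.8 kcal/mol, is higher than that for the 4-bromophenyl member, 34.8 kcal/mol. As for the size of the difference, the blind forecast of 1.5 kcal/mol for the gap by which the hydroxymethyl member would lie below the other, both barriers taken in electronic energy above the reactant at its lowest located minimum at ωB97M-V/def2-TZVP//B3LYP-D3(BJ)/def2-SVP in the gas phase, came out 3.5 kcal/mol too large. In the calculation, the barrier in electronic energy above the reactant at its lowest located minimum at ωB97M-V/def2-TZVP//B3LYP-D3(BJ)/def2-SVP in the gas phase of the 4-bromophenyl member lies 2.0 kcal/mol below that of the hydroxymethyl member. For comparison, the barrier in electronic energy above the reactant at its lowest located minimum at B3LYP-D3(BJ)/def2-SVP in the gas phase for the 4-bromophenyl member, 29.4 kcal/mol, is lower than that for the hydroxymethyl member, 30.5 kcal/mol.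

Charges are IAO charges and bond orders are Wiberg bond orders in the IAO basis, at B3LYP-D3(BJ)/def2-SVP. The transition states come next, starting from the two neighbours of C2. At C8 the question is the forming bond: C1-C8 at the transition state of the hydroxymethyl member, 2.45 Å, is longer than that bond at the transition state of the 4-bromophenyl member, 2.37 Å. At C5 it is the breaking bond: O9-C5 at the transition state of the 4-bromophenyl member, 1.94 Å, is shorter than that bond at the transition state of the hydroxymethyl member, 1.99 Å. Within each member the two bonds can be set against each other. At the transition state of the hydroxymethyl member, O9-C5 is further along than C1-C8, and at the transition state of the 4-bromophenyl member, O9-C5 is further along than C1-C8. Along the path, the transition state is central in both members. Turning to the reacting atoms, the two members are about the same in the charge on C1, the charge on O9, the charge on C5 and the charge on C8, all at the transition state. The step ends at `[CH2:5]=[C:2](CO)[CH2:8][CH2:1][CH:6]=[O:9]` and `[CH2:5]=[C:2]([CH2:8][CH2:1][CH:6]=[O:9])c1ccc(Br)cc1`, where C6 is bonded doubly to O9 and C5 is the new methylene end. For the whole step, the reaction energy in electronic energy between the separate, relaxed molecules of the two sides at ωB97M-V/def2-TZVP//B3LYP-D3(BJ)/def2-SVP in the gas phase for the hydroxymethyl member, -19.1 kcal/mol, and that for the 4-bromophenyl member, -18.5 kcal/mol, are about the same. Does the C1-C8 distance at the transition state go along with the barrier? In this pair the lower barrier in electronic energy above the reactant at its lowest located minimum at ωB97M-V/def2-TZVP//B3LYP-D3(BJ)/def2-SVP in the gas phase goes with the shorter C1-C8 distance at the transition state.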